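`CO[B:7](OC)[CH2:4]/[CH:3]=[CH:9]/c1ccccc1Cl`

Bonds to keep track of, for my own later use: B7-C9 and B7-C4, plus C4-C3 and C3-C9 in the carbon chain, all in `CO[B:7](OC)[CH2:4]/[CH:3]=[CH:9]/c1ccccc1Cl>>CO[B:7](OC)[C@H:9](c1ccccc1Cl)[CH:3]=[CH2:4]`. B7-C9 is the new bond. B7-C4 breaks. C4-C3 rises to a double bond, and C3-C9 drops to a single bond. As drawn, from left to right, this step is a 1,3-borotropic shift of an allylboron compound.

Reactant side: the boron atom B7 carries two methoxy groups, and its third bond goes to the methylene carbon C4. C4 is bonded to C3, and C3 has the double bond to C9, drawn trans. C9 holds one hydrogen and a benzene ring, and that ring has a chlorine on the carbon next to the point of attachment, which makes it an ortho-chlorophenyl group.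

Product side: B7 is bonded to C9 and still carries its two methoxy groups. C9 now has four different substituents: B7, C3, the ortho-chlorophenyl group and a hydrogen. It is a stereocentre, and the drawing gives one configuration. C3 keeps one hydrogen and is doubly bonded to C4, which has become a methylene end, so the product has a terminal vinyl group on C9.

So the account of the step is short. Nothing leaves and nothing comes in, and reactant and product are isomers. Boron goes from one end of the three-carbon chain C4, C3, C9 to the other. As drawn, B7 has three bonds on each side, and neither structure has a formal charge.

What the reacting atoms bear, as drawn: C4, where boron starts, has two hydrogens and no other group. C9, where boron ends up, has the aryl group and a hydrogen, with the chlorine on the ring position next to the carbon joined to C9. C3, the middle atom, has one hydrogen on both sides. The two methoxy groups stay on B7 in both structures.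

Energies are electronic, at B3LYP-D3(BJ)/def2-SVP in the gas phase, counted from the minimum at the reactant end of the path; how far a bond has come means the share made of its change in Wiberg bond order between the path's two ends. The barrier comes to 41.6 kcal/mol, the reaction energy to +4.6 kcal/mol. The saddle point has B7-C9 at 1.90 Å (bond order 0.45) and B7-C4 at 1.93 Å (bond order 0.44). At the saddle point the two forming and breaking bonds have come 51% of their way on the mean; its class, 52 steps computed alike, has a median of 54%, with eight of ten from 51% to 58%: this step lies at the lower edge of that span, within a point of its end. Cut in two at their median reaction energy, +5.4 kcal/mol, these steps stand so: the less uphill half has its saddle points at a median of 53%, the other half at 54%: within a point of each other: in this class the two halves do not part; this step is of the less uphill half. Its class beside two others computed alike, in the order of their median reaction energies; each gives that median and the median of how far the bonds have come at the saddle points: 3,859 steps of the kind a Diels-Alder reaction: -34.9 kcal/mol, 35%; 69 steps of the kind a ring closure of an alpha-diazoimine to a 1,2,3-triazole: -21.5 kcal/mol, 20%; this step's own class, 52 steps: +5.4 kcal/mol, 54%. Eight of ten or more of the steps of this step's class keep within 4 points of its median; allow for as much on a next step of the class.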